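Exam question: for the step `FC(F)(F)[C:5]([CH:6]=[C:2]=[O:1])=[O:8].C[C:9](CCC#N)=[O:10]>>C[C@:9]1(CCC#N)[O:8][C:5](C(F)(F)F)=[CH:6][C:2](=[O:1])[O:10]1`, which bonds are made and broken, what barrier does it have in two kinds of calculation, and what is to be allowed for on a next step of its class?

As drawn, from left to right, this step is a [4+2] cycloaddition of an alpha-oxoketene with a carbonyl compound to a 1,3-dioxin-4-one.

The bonds to be made are O8-C9 and C2-O10, and no bond breaks as drawn. The remaining changes are changes of order. O8-C5 drops to a single bond, C6-C2 drops to a single bond, C9-O10 drops to a single bond, and C5-C6 rises to a double bond. O1-C2 is drawn as a double bond on both sides.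

The ketene partner is `[O:1]=[C:2]=[CH:6][C:5](=[O:8])C(F)(F)F`. In it, O1 is double-bonded to C2, C2 is double-bonded to C6, and C6 bears one hydrogen and the carbonyl carbon C5. C5 carries O8 and the trifluoromethyl group. The chain O8, C5, C6, C2 takes up the new bonds at its two ends.

The other partner, `C[C:9](=[O:10])CCC#N`, is a ketone. Its carbon C9 is double-bonded to O10 and carries a methyl group and a two-carbon chain that ends in the cyano group. O8 joins C9, and O10 joins C2.

New in the product is a six-membered ring of C9, O8, C5, C6, C2 and O10. C9 now bears two ring oxygens beside its methyl group and its chain, and it is drawn as a single configuration. C2 now bears O10 beside its carbonyl oxygen O1, and C5 bears O8 and the trifluoromethyl group.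

Counted from the complex of the two partners: electronic energies, gas phase, geometries from B3LYP-D3(BJ)/def2-SVP throughout. From the separated molecules this step's barrier at M06-2X/def2-TZVP reads 1.9 kcal/mol; they first bind to a complex 7.4 kcal/mol below them, and from that complex the barriers here are counted. This step's barrier is 9.3 kcal/mol at M06-2X/def2-TZVP and 8.6 kcal/mol at ωB97M-V/def2-TZVP: it moves by -0.7 kcal/mol. The class's own record, 248 steps computed alike: a median move of -1.1 kcal/mol, eight of ten from -1.5 kcal/mol to -0.7 kcal/mol: this step lies at the upper edge of that span. For a next step of this class computed alike: add the class's median to the barrier at M06-2X/def2-TZVP and allow for 0.4 kcal/mol: in eight of ten or more of these steps the sum lay that near the barrier at ωB97M-V/def2-TZVP. This step's own sum, 8.2 kcal/mol, misses its barrier at ωB97M-V/def2-TZVP by 0.4 kcal/mol: within the allowance; without the median added the miss is 0.7 kcal/mol; this step is itself among the 248 steps counted.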